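Start from the drawing: `c1ccc(CC[CH2:8][N+:3]#[C-:2])cc1>>c1ccc(CC[CH2:8][C:2]#[N:3])cc1`. On the left, C8 is a methylene carbon at the end of a chain of three methylene groups, and the far end of that chain carries a benzene ring. C8 holds N3, which bears a formal positive charge and is triple-bonded to C2, which bears a formal negative charge. C2 has one neighbour on this side, N3, and N3 has two, C2 and C8. On the right the count has swapped: C2 has two neighbours, C8 and N3, N3 has one, C2, and the formal charges are gone. The triple bond between the two atoms is drawn on both sides, and so are the two further methylene groups and the ring. Both sides hold the same atoms, and the drawing has one molecule on each side. Two bonds are therefore in play: C8-C2 forms and C8-N3 breaks. As drawn, from left to right, this step is a rearrangement of an isocyanide to a nitrile.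

A drawing of two ends is silent on what lies between them, and a careful reader asks for that before believing anything. What has to be known? How high is the barrier between the two ends? Where along the path does the transition state lie? Do C8-C2 and C8-N3 change together or one after the other? And how do the two ends compare in energy?

Any number needs its terms stated, and those come next. What follows is electronic energy at B3LYP-D3(BJ)/def2-SVP in the gas phase wherever nothing else is named, with each barrier counted from the minimum at the reactant end of the path. Bond orders are Wiberg bond orders in the IAO basis and charges are IAO charges.

The thing to watch is the pair of distances from C8, one to C2 and one to N3, with the bond order of each. At 2% of the stretch of the path in which the bonds change the electronic energy at B3LYP-D3(BJ)/def2-SVP in the gas phase is 18.1 kcal/mol above the minimum at the reactant end of the path, with C8-C2 at 2.31 Å (bond order 0.06), C8-N3 at 1.48 Å (0.92).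

The next thing to ask for is the top of the climb: how high is it? The calculation finds a barrier in electronic energy above the minimum at the reactant end of the path at B3LYP-D3(BJ)/def2-SVP in the gas phase that comes to 43.3 kcal/mol. Beside it comes a barrier in electronic energy above the minimum at the reactant end of the path at ωB97M-V/def2-TZVP//B3LYP-D3(BJ)/def2-SVP in the gas phase that comes to 37.9 kcal/mol.

Where is that top, measured along the stretch in which the two bonds change? The transition state lies at 58% of the stretch of the path in which the bonds change. And how is that place to be judged against the bond changes themselves? Judged by how far the bond changes have come, the transition state is central.

What do the two bonds look like at that place? Again the atoms to look at are C8, C2 and N3. At 58% of the stretch of the path in which the bonds change the electronic energy at B3LYP-D3(BJ)/def2-SVP in the gas phase is 43.3 kcal/mol above the minimum at the reactant end of the path, with C8-C2 at 1.82 Å (bond order 0.54), C8-N3 at 1.89 Å (0.43).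

Does a single climb carry all this, or does the path pass through a resting place on the way? The path runs in one stage.

Now the question of sequence: at which place along the stretch does each bond reach the middle of its change? C8-C2 is half changed at 58% of the stretch of the path in which the bonds change. C8-N3 is half changed at 51% of that stretch.

One look remains, on the far side of the saddle point: C8 with C2 and with N3 once more. At 98% of the stretch of the path in which the bonds change the electronic energy at B3LYP-D3(BJ)/def2-SVP in the gas phase is 17.5 kcal/mol above the minimum at the reactant end of the path, with C8-C2 at 1.55 Å (bond order 0.97), C8-N3 at 2.26 Å (0.06). At 98% of that stretch the path is not yet at its end: the energy there lies 37.5 kcal/mol above the minimum at the product end of the path. For the whole step, the calculation has a reaction energy of -20.0 kcal/mol in electronic energy between the minima at the two ends of the path at B3LYP-D3(BJ)/def2-SVP in the gas phase.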